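Groups at the reacting atoms, as drawn in `C=[CH:3][CH:8](N)[NH:7][NH:4]C>>C/[N:4]=[NH+:7]/[CH-:8]N.C=[CH2:3]`: C8 bears an amino group, a hydrogen and a vinyl group whose inner carbon is C3, and N4 bears a methyl group and H4. In this step, as in every member of its class, a carbon-hydrogen bond forms, a carbon-carbon bond breaks, a hydrogen-nitrogen bond breaks and a nitrogen-nitrogen single bond becomes a double bond; the members are steps that start from one molecule, all from a public data set and recomputed here. In the steps of one class the same bonds change and the same ones share an atom; the members have at most 10 non-hydrogen atoms. The reactant `C=[CH:3][CH:8](N)[NH:7][NH:4]C` is an open chain running from the methylene end through C3, C8, N7 and N4 to the methyl carbon. N7 bears one hydrogen and links C8 to N4. C3 bears one hydrogen besides its double bond to the methylene end. H4 is the atom that changes partners: N4-H4 breaks and C3-H4 forms, in the same step. C8-C3 breaks as well, so one bond forms and two break, and the reactant comes apart into two molecules. One is ethene, `C=[CH2:3]`, where C3 now bears the former H4, a second hydrogen and the double bond to the methylene end. The other is `C/[N:4]=[NH+:7]/[CH-:8]N`, and what is new in it is the drawn double bond between N4 and N7, a formal positive charge on N7 and a formal negative charge on C8. Now N4 has the methyl group and N7 as its sole neighbours, and C8 has the amino group, a hydrogen and N7. Geometries from B3LYP-D3(BJ)/def2-SVP; on them electronic energies in the gas phase, barriers from the minimum at the reactant end of the path. Between B3LYP-D3(BJ)/def2-SVP and ωB97M-V/def2-TZVP this step's barrier moves by +9.0 kcal/mol: from 53.7 kcal/mol to 62.7 kcal/mol. In its class, 57 steps computed alike, the same change comes to +7.3 kcal/mol in the median and to between +5.9 kcal/mol and +8.8 kcal/mol in eight of ten: this step lies over the upper end of that span. Take the barrier at B3LYP-D3(BJ)/def2-SVP of a next step computed alike and add the median of its class; the barrier at ωB97M-V/def2-TZVP should lie within 1.5 kcal/mol of that: it held in eight of ten or more of these steps. Left as it stands, this step's 53.7 kcal/mol at B3LYP-D3(BJ)/def2-SVP lies 9.0 kcal/mol from its barrier at ωB97M-V/def2-TZVP; the sum with the median, 61.0 kcal/mol, is 1.7 kcal/mol off, outside the allowance. The 57 steps counted include this step.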